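`COC(=O)O[C:5](=[CH2:7])[CH2:6][N:9]=[N+:2]=[N-:3]`

Study notes, allylic azide with a carbonate on it. Start from what is drawn. C5 is the middle carbon of a three-carbon unit and carries the oxygen of a methyl carbonate group. One neighbour, C7, is a methylene end joined to C5 by a double bond. The other neighbour, C6, is a methylene carbon that carries the azide through N9. The azide is a chain of three nitrogens, N9, N2 and N3, with the formal plus charge on N2 and the formal minus charge on the terminal N3.

The reaction as drawn: `COC(=O)O[C:5](=[CH2:7])[CH2:6][N:9]=[N+:2]=[N-:3]>>COC(=O)O[C:5]([CH2:7][N:3]=[N+:2]=[N-:9])=[CH2:6]`

Reading across the arrow, the same three-carbon unit now carries the azide at C7, through N3, and its double bond lies between C5 and C6. N9 is the terminal nitrogen on the right and holds the formal minus charge there. So N3-C7 forms, N9-C6 breaks, C6-C5 rises to a double bond and C5-C7 drops to a single bond. The carbonate group stays on C5 on both sides.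

The step drawn here, read from left to right, is a [3,3]-sigmatropic shift of an allylic azide (Winstein rearrangement). The molecules on the two sides of this step are the same, though atoms have changed places: the step is degenerate.

Note for everything below: bond orders are Wiberg bond orders in the IAO basis. Three things are open for this shift: the place of the top of the climb, the state of the two bonds there, and the height of that top.

Where does the transition state lie? The transition state is reached at 48% of the stretch of the path in which the bonds change.

How much of their change in bond order have N3-C7 and N9-C6 made at the transition state? The two forming and breaking bonds have made 49% of their change in bond order at the transition state, on average: by that measure (under 40% early, over 60% late) it is central; where it lies on the way, in per cent of the stretch, is another measure.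

Energies now: here the level is B3LYP-D3(BJ)/def2-SVP in the gas phase, energies are told in electronic energy and a barrier is measured from the minimum at the reactant end of the path, save where something else is named.

How high is the top, and where do N3-C7 and N9-C6 stand there? At 50% of the stretch of the path in which the bonds change, the electronic energy at B3LYP-D3(BJ)/def2-SVP in the gas phase is 26.6 kcal/mol above the minimum at the reactant end of the path, with N3-C7 at 2.05 Å (bond order 0.41), N9-C6 at 2.06 Å (0.39). The barrier of the step is a barrier of 26.6 kcal/mol above the minimum at the reactant end of the path, in electronic energy at B3LYP-D3(BJ)/def2-SVP in the gas phase. Beside it stands a barrier of 28.0 kcal/mol above the minimum at the reactant end of the path, in electronic energy at ωB97M-V/def2-TZVP//B3LYP-D3(BJ)/def2-SVP in the gas phase.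

The path runs in one stage. Past the top, the labels to watch stay N3-C7 and N9-C6. At 97% of the stretch of the path in which the bonds change, the electronic energy at B3LYP-D3(BJ)/def2-SVP in the gas phase is 8.8 kcal/mol above the minimum at the reactant end of the path, with N3-C7 at 1.53 Å (bond order 0.89), N9-C6 at 2.66 Å (0.04). From the point at 97% of that stretch the energy has 9.7 kcal/mol yet to fall to the minimum at the product end of the path. For the whole step there is a reaction energy that comes to -0.9 kcal/mol between the minima at the two ends of the path, in electronic energy at B3LYP-D3(BJ)/def2-SVP in the gas phase.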